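`COC(=O)[c:3]1c(=O)o[cH:8][cH:7][cH:5]1.FC(F)(F)C(F)(F)[CH:6]=[CH2:1]`

Note to self: the bonds to make are C3-C1 and C8-C6, and no bond is lost outright, in `COC(=O)[c:3]1c(=O)o[cH:8][cH:7][cH:5]1.FC(F)(F)C(F)(F)[CH:6]=[CH2:1]>>COC(=O)[C@@:3]12C(=O)O[C@@H:8]([CH:7]=[CH:5]1)[C@H:6](C(F)(F)C(F)(F)F)[CH2:1]2`. As drawn, from left to right, this step is a Diels-Alder reaction of a 2-pyrone with an alkene.

Left side, first molecule: a pyrone, which is an unsaturated lactone ring with six ring atoms. The part that reacts is the carbon stretch C3, C5, C7, C8, with double bonds drawn at C3-C5 and C7-C8. At C3 sits the methyl ester group; at C8, one hydrogen and the ring oxygen of the lactone.

Left side, second molecule: a terminal alkene. C1 is its methylene end, and C6 is the inner carbon, with one hydrogen and a pentafluoroethyl group.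

Watch which end goes where. C3-C1 joins the ester-bearing ring carbon to the methylene end, and C8-C6 joins the oxygen-bearing ring carbon to the carbon with the fluorinated chain. C1-C6 drops to a single bond, as do C3-C5 and C7-C8, and C5-C7 rises to a double bond.

Right side: one molecule, a bridged bicyclic lactone. C3 and C8 are its bridgeheads, and three bridges span them: the carbonyl carbon and oxygen of the lactone, then C5 and C7, then C1 and C6. C3 is now a quaternary carbon. The product is drawn with a defined configuration at C3, C8 and C6.

Each reaction energy is the difference between the separate, relaxed molecules of the two sides: what the product side has, less what the reactant side has; in this class two molecules become one; geometries, harmonic frequencies and energies are all computed at B3LYP-D3(BJ)/def2-SVP in the gas phase. A correction of +4.5 kcal/mol leads from this step's reaction energy of -28.0 kcal/mol in electronic energy to -23.5 kcal/mol with zero-point energy. Joining two molecules into one turns part of their free motion into vibrations; each vibration holds zero-point energy even at absolute zero, and the product side carries more of that energy. For the 22,029 computed steps of whatever class in which two molecules become one, the largest with 28 non-hydrogen atoms, the median of the corrections is +4.5 kcal/mol and four in five fall between +3.4 kcal/mol and +5.6 kcal/mol; where no class is known, add 4.5 kcal/mol to the electronic reaction energy and keep a margin of 1.1 kcal/mol. That margin comes from the classes counted, most of them cycloadditions, and holds less often outside them. For the 317 steps counted in this class alone the correction has a median of +4.5 kcal/mol and spans +4.1 kcal/mol to +4.9 kcal/mol in four cases of five; this step lies inside that range. On a further step of the class the estimate of the reaction energy with zero-point energy is its electronic reaction energy plus 4.5 kcal/mol, give or take 0.4 kcal/mol, as far as that range reaches from the median; neither margin says how accurate a reaction energy is at this level: each measures the spread of the correction. On this step the rule by the count of molecules gives -23.5 kcal/mol, which is the computed value to the tenth. With the class's median, -28.0 kcal/mol plus 4.5 kcal/mol, the estimate for this step, -23.5 kcal/mol, meets the computed value to the tenth; on this step neither rule is the closer.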